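What sits on the reacting atoms? The reaction as drawn is `c1ccc([N+:2](=[NH:4])[NH-:7])cc1.[CH2:8]=[CH2:5]>>c1ccc([N:2]2[NH:4][CH2:8][CH2:5][NH:7]2)cc1`. A phenyl group stands on N2, the middle atom of a chain of three nitrogens, and N2 carries the formal positive charge. N4, at one end of the chain, bears one hydrogen and is double-bonded to N2. N7, at the other end, bears one hydrogen and the formal negative charge, and is singly bonded to N2. The partner is ethylene, with nothing but hydrogens on its two methylene ends, C8 and C5.

Which atoms join? The chain has its ends at N4 and N7, and the alkene has its ends at C8 and C5. As drawn, N4 ends up bonded to C8 and N7 to C5, so two new bonds form in the same step: N4-C8 and N7-C5. C8 and C5 both carry two hydrogens and nothing else, so ethylene offers no choice of which end meets N4. N4 and N7 differ as drawn: one is double-bonded to N2, and the other bears the negative charge.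

What becomes of the drawn double bonds? C8-C5 drops to a single bond, and N4-N2 drops to a single bond. N2-N7 is drawn single on both sides. C8 and C5 each keep their two hydrogens, N4 and N7 each keep their one hydrogen, and no hydrogen moves.

What does the product look like? It is a ring of five atoms, running N2, N4, C8, C5, N7 and back to N2. N2 has three single bonds, to the phenyl group, to N4 and to N7. The formal charges on N2 and N7 are gone, and the product is drawn neutral at every atom.

And the saddle point between the two ends of the step? There the reacting atoms N2, N4, C8, C5 and N7 form a ring of five atoms, with N4 meeting C8 and N7 meeting C5.

How high is this saddle point? Each number in a solvent rests on single points at the gas-phase geometries, in electronic energy at B3LYP-D3(BJ)/def2-SVP, and is set against the gas phase; the barrier is counted from the complex of the two partners; up to 0.5 kcal/mol counts as about the same. The calculation assigns this step a barrier of 12.7 kcal/mol in the gas phase. In the conductor-like model acetonitrile raises the barrier by 1.7 kcal/mol and toluene raises it by 1.0 kcal/mol. In SMD acetonitrile raises the barrier by 1.2 kcal/mol and toluene raises it by 0.4 kcal/mol: the second counts as about the same as in the gas phase. The two continuum models part most for toluene: SMD gives a barrier 0.6 kcal/mol lower than the conductor-like model.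

Which atoms carry the charge that changes along the path? The charges are IAO charges. The labelled atoms are the nitrogens N2, N4 and N7 and the carbons C5 and C8; N4-C8 and N7-C5 form at them, while N4-N2 and C8-C5 drop to single bonds. Signs aside, the labelled atoms bear 0.26 e less charge at the transition state than at the reactant end of the path. Take 100 steps computed alike whose labelled atoms bear over 0.10 e less charge, signs aside, at the transition state: acetonitrile in the conductor-like model lowers the barrier in 31 of them, leaves it about the same in 36 and raises it in 33; this step is among the 33 with the higher barrier; in SMD acetonitrile raises this step's barrier.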